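`CCC[C:2]([N-:6][N+:9]#[C:3]C)=[O:5]`

A propyl chain sits on the carbonyl carbon C2 and a methyl group on the carbon C3 in `CCC[C:2]([N-:6][N+:9]#[C:3]C)=[O:5]>>CCC[c:2]1[n:6][n:9][c:3](C)[o:5]1`.

As drawn, from left to right, this step is a ring closure of an N-acyl nitrile imine to a 1,3,4-oxadiazole.

What is each molecule? On the left stands an open chain: C2 carries a double bond to O5 and a single bond to N6, N6 bears a formal negative charge, N9 bears a formal positive charge, and N9 is triply bonded to C3. On the right stands a five-membered ring of C2, N6, N9, C3 and O5, and it carries no formal charges.

Which bonds are new and which are gone? C3-O5 forms and closes the ring. Every bond between labelled atoms on the left has its counterpart on the right.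

What becomes of the multiple bonds, with the ring written in localised double bonds? C2-O5 drops to a single bond, N6-C2 rises to a double bond, and C3-N9 drops to a double bond.

Each reaction energy is taken between the reactant and the product, each at its lowest located minimum; the geometries come from B3LYP-D3(BJ)/def2-SVP and stay the same at both levels; electronic energies in the gas phase are used throughout.

The reaction energy of this step is -31.5 kcal/mol at B3LYP/def2-SVP, -32.3 kcal/mol at B3LYP-D3(BJ)/def2-SVP; that is a shift of -0.8 kcal/mol.

In this class, with 134 steps counted, the median shift is -0.9 kcal/mol, with eight of ten between -1.0 kcal/mol and -0.5 kcal/mol; this step, one of those counted, lies inside that span.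

On a further step of the class, the estimate of the reaction energy at B3LYP-D3(BJ)/def2-SVP is the value at B3LYP/def2-SVP less 0.9 kcal/mol, usually to within 0.4 kcal/mol (how far the span above reaches from its median); the margin is on the shift between the two levels alone, not on how accurate either level is.

For this step the rule yields -31.5 kcal/mol less 0.9 kcal/mol, that is -32.4 kcal/mol; at B3LYP-D3(BJ)/def2-SVP the calculation gives -32.3 kcal/mol; the difference, 0.1 kcal/mol, is inside the margin.

How often such an estimate holds was counted on some computed cases of the class; for further cases it may hold less often.

With the geometries unchanged, a better level, ωB97M-V/def2-TZVP, gives this step a reaction energy of -41.1 kcal/mol.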